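The drawn reactant is `CC[C@@:6]1(c2ncco2)[CH2:1][C:8](=O)[O:4]1`. C6 carries an ethyl group and an oxazole ring, and it is bonded to C1 and O4. C1 is a methylene group lying between C6 and C8, and C8 carries the carbonyl oxygen. The lactone ring of the reactant has four atoms. The step as drawn is `CC[C@@:6]1(c2ncco2)[CH2:1][C:8](=O)[O:4]1>>CC[C:6](c1ncco1)=[O:4].O=[C:8]=[CH2:1]`.

The step drawn here, read from left to right, is a [2+2] cycloreversion of a beta-lactone to a ketene and a carbonyl compound.

What has to change? C1-C6 and O4-C8 break. C1-C8 rises to a double bond, and C6-O4 rises to a double bond.

What might one expect from these structures alone? The forecaster reasoned that both groups on C6 should support positive charge there. It reasoned that O4 should donate into that centre as well. The forecaster pictured a polarized transition state with the negative charge spread over the C1-C8 unit. It expected that state to lie below a purely homolytic ring opening. The forecaster expected a barrier below that of an unassisted thermal ring cleavage. It reasoned that breaking two sigma bonds should keep that barrier above an ordinary heterolysis. The forecaster reasoned that the cumulated double bonds of the ketene should make the products costly. It expected the opening of the ring and the conjugation of the new ketone with the oxazole ring to offset part of that cost. It judged the fragmentation to be uphill in electronic energy.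

How high is the barrier? Energies are given in electronic energy at ωB97M-V/def2-TZVP//B3LYP-D3(BJ)/def2-SVP in the gas phase, unless something else is named, and a barrier is counted from the reactant at its lowest located minimum. The calculation finds a barrier in electronic energy above the reactant at its lowest located minimum at ωB97M-V/def2-TZVP//B3LYP-D3(BJ)/def2-SVP in the gas phase that comes to 57.6 kcal/mol. The blind forecast of 42.0 kcal/mol for the barrier in electronic energy above the reactant at its lowest located minimum at ωB97M-V/def2-TZVP//B3LYP-D3(BJ)/def2-SVP in the gas phase was 15.6 kcal/mol too low.

What do the vibrations do to this number? Zero-point energy is the energy that a molecule's vibrations keep even in their lowest state. Once it is included, the step shows a barrier in electronic energy with zero-point energy above the reactant at its lowest located minimum at ωB97M-V/def2-TZVP//B3LYP-D3(BJ)/def2-SVP in the gas phase that comes to 54.5 kcal/mol. Next comes a barrier in enthalpy above the reactant at its lowest located minimum at ωB97M-V/def2-TZVP//B3LYP-D3(BJ)/def2-SVP in the gas phase that comes to 54.9 kcal/mol. Then comes a barrier in free energy (harmonic, 1 atm) above the reactant at its lowest located minimum at ωB97M-V/def2-TZVP//B3LYP-D3(BJ)/def2-SVP in the gas phase that comes to 53.9 kcal/mol.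

Does the treatment of the low modes matter here? Going from electronic energy to free energy (harmonic, 1 atm) at B3LYP-D3(BJ)/def2-SVP in the gas phase lowers the barrier, counted from the reactant at its lowest located minimum, by 3.7 kcal/mol, and going from electronic energy to free energy (low modes after Grimme, 1 atm) at B3LYP-D3(BJ)/def2-SVP in the gas phase lowers the barrier, counted from the reactant at its lowest located minimum, by 3.6 kcal/mol. The step also shows a barrier in free energy (low modes after Grimme, 1 atm) above the reactant at its lowest located minimum at ωB97M-V/def2-TZVP//B3LYP-D3(BJ)/def2-SVP in the gas phase that comes to 53.9 kcal/mol.

And the standard state? The calculation has a barrier in free energy (harmonic, 1 M) above the reactant at its lowest located minimum at ωB97M-V/def2-TZVP//B3LYP-D3(BJ)/def2-SVP in the gas phase that comes to 53.9 kcal/mol, alongside a barrier in free energy (low modes after Grimme, 1 M) above the reactant at its lowest located minimum at ωB97M-V/def2-TZVP//B3LYP-D3(BJ)/def2-SVP in the gas phase that comes to 53.9 kcal/mol.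

From where is the climb counted? So far every barrier has started at the reactant at its lowest located minimum. The minimum at the reactant end of the path is a second starting point. The path itself has a barrier in electronic energy above the minimum at the reactant end of the path at ωB97M-V/def2-TZVP//B3LYP-D3(BJ)/def2-SVP in the gas phase that comes to 56.4 kcal/mol.

Where does the step lead? It ends with a 22.8 kcal/mol reaction energy in electronic energy between the minima at the two ends of the path at ωB97M-V/def2-TZVP//B3LYP-D3(BJ)/def2-SVP in the gas phase. Beside this stands an 18.4 kcal/mol reaction energy in electronic energy between the minima at the two ends of the path at B3LYP-D3(BJ)/def2-SVP in the gas phase. The complete fragmentation comes to a 29.0 kcal/mol reaction energy in electronic energy between the separate, relaxed molecules of the two sides at ωB97M-V/def2-TZVP//B3LYP-D3(BJ)/def2-SVP in the gas phase. The blind forecast of 22.0 kcal/mol for the reaction energy in electronic energy between the separate, relaxed molecules of the two sides at ωB97M-V/def2-TZVP//B3LYP-D3(BJ)/def2-SVP in the gas phase was 7.0 kcal/mol too low.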